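`C/[CH:4]=[CH:2]/N.[H]/[N:6]=[C:1](\C)N`

The bonds to be made and changed are C1-C2, N6-C4, C2-C4 and C1-N6, all of them in this reaction: `C/[CH:4]=[CH:2]/N.[H]/[N:6]=[C:1](\C)N>>C[C@@:1]1(N)[NH:6][C@H:4](C)[C@H:2]1N`. What changes in this step is this: a carbon-carbon bond forms, a carbon-nitrogen bond forms, a carbon-carbon double bond becomes a single bond and a carbon-nitrogen double bond becomes a single bond; the class of this step holds steps that start from two molecules, taken from a public data set and computed anew, that share one pattern of such changes with it. The sorting looks at the changing bonds and at which of them share an atom, at nothing beyond in the molecules; the members hold up to 10 non-hydrogen atoms.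

C1-C2 and N6-C4 are the two new bonds. One partner, `C/[CH:4]=[CH:2]/N`, is an enamine: C2 and C4 share its double bond, C2 bears the amino group and one hydrogen, C4 bears a methyl group and one hydrogen, and the amino and methyl groups stand trans across that bond. The other partner, `[H]/[N:6]=[C:1](\C)N`, is acetamidine: C1 bears a methyl group and an amino group and is double-bonded to N6, and N6 bears one hydrogen, drawn on the side of the methyl group. C2-C4 drops to a single bond, and C1-N6 drops to a single bond. The product, `C[C@H:4]1[NH:6][C@@:1](C)(N)[C@@H:2]1N`, is new in its ring of four atoms, three carbons and one nitrogen. In that ring C1 is a saturated carbon carrying both the methyl and the amino group, C2 carries an amino group and a hydrogen, C4 carries a methyl group and a hydrogen, and N6 keeps its hydrogen. C1, C2 and C4 are stereocentres as drawn.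

The geometries come from B3LYP-D3(BJ)/def2-SVP; the barriers, electronic energies in the gas phase, count from the separated molecules. From M06-2X/def2-TZVP to ωB97M-V/def2-TZVP this step's barrier goes from 67.8 kcal/mol to 66.5 kcal/mol: by -1.3 kcal/mol. Among the 85 steps of its class computed alike the median move is -1.0 kcal/mol; between -2.0 kcal/mol and -0.4 kcal/mol lie eight of ten: this step lies inside that span. Take the barrier at M06-2X/def2-TZVP of a next step computed alike and add the median of its class; the barrier at ωB97M-V/def2-TZVP should lie within 1.0 kcal/mol of that: of the steps counted, eight of ten or more bear that out. Taken as it is, this step's barrier at M06-2X/def2-TZVP misses the one at ωB97M-V/def2-TZVP by 1.3 kcal/mol; once the median is added the distance is 0.3 kcal/mol (the sum: 66.8 kcal/mol): within the allowance. This step belongs to the 85 steps counted.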